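`[RhH:1]<-1(<-[C-:4]#[O+])(<-[C-]#[O+])(<-[CH:5]([C@@]23CC[C@H]([C@@](CCC[C@H](C)C(CC=C(C)C)=O)(C)OC3)O2)=[CH2:3]1)<-[P](C(C)(C)C)(C(C)(C)C)C(C)(C)C>>[Rh:1](<-[C-]#[O+])(<-[P](C(C)(C)C)(C(C)(C)C)C(C)(C)C)([C@@H:5]([C@@]12O[C@H](CC2)[C@](C)(CCC[C@H](C)C(=O)CC=C(C)C)OC1)[CH3:3])<-[C-:4]#[O+]` Read from the far end of the drawn chain, the structure opens with an alkene carrying a pair of methyl groups, followed by a methylene, a ketone and a methine that bears a methyl group. A run of three methylene groups then leads to a quaternary carbon with its own methyl group, and this carbon belongs to a bridged ring system with oxygen atoms in its rings. A bridgehead carbon of that system carries C5, which is doubly bonded to the terminal methylene carbon C3, and this alkene sits on Rh1, the metal that also holds H1 and the carbonyl carbon C4. Both geometries and energies are those of the neural network potential OrbMol v2. An arrow marks a ligand atom that lends electrons to the metal, and neighbouring carbons with arrows are held side-on as one unit. The ligands of Rh1 at the start include tri-tert-butylphosphine and two carbon monoxide ligands. The change drawn is an insertion of an alkene into a rhodium-hydrogen bond that gives the branched alkyl. In the drawing C3-H1 forms while Rh1-H1 and Rh1-C3 break. At the end, C3 is a methyl group on C5, and C5 is attached to Rh1 as an alkyl carbon.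

The drawing leaves several matters open. Which arrangement of the ligands enters the calculation? One arrangement of the ligands was computed. How does the alkene lie before the hydrogen moves? At the start the alkene lies across the line from Rh1 to H1, so its turn is part of the climb. How far has the hydrogen travelled at the transition state? Rh1-H1 goes from 1.53 Å at the start to 1.59 Å at the saddle point. C3-H1 is 1.61 Å in the transition structure and 1.09 Å at the end. How firmly does the metal still hold the alkene carbons? Rh1-C3 is 2.22 Å at the transition state. Rh1-C5 reads 2.13 Å at the transition state. What becomes of the carbon-carbon link of the alkene? C5-C3 comes to 1.44 Å at the saddle, against 1.40 Å at the start and 1.53 Å at the end. What does the carbonyl ligand at C4 do during the climb? Rh1-C4 goes from 1.92 Å at the start to 1.94 Å at the saddle point. How is the hydrogen placed against the alkene carbon that stays on the metal? At the transition state the angle C5-Rh1-H1 comes to 73°. How tall is the climb, and where does the step finish? OrbMol v2 aims to copy ωB97M-V/def2-TZVPD; a small network taught at this level on similar steps corrected its electronic energies. The electronic energies hold no zero-point energy, while a hydrogen moves in this step. Counting starts at the starting minimum, with gas-phase electronic energy. The step passes over a barrier that comes to 16.3 kcal/mol. The path began from one initial conformer. The second minimum sits 1.8 kcal/mol below the first.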